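The two reactions are the vinyl member, `C=C/[CH:9]=[N+:5](\C)[CH2-:7].CS[C:4]#[CH:6]>>C=C[C@@H:9]1[N:5](C)[CH2:7][CH:6]=[C:4]1SC`, and the acetyl member, `C/[N+:5]([CH2-:7])=[CH:9]\[C:2](C)=O.CS[C:4]#[CH:6]>>CS[C:4]1=[CH:6][CH2:7][N:5](C)[C@@H:9]1[C:2](C)=O`. Taken from left to right as drawn, the one reaction is a 1,3-dipolar cycloaddition of an azomethine ylide to an alkyne and so is the other.

Both members share one alkyne on the left-hand side, with a methylsulfanyl group on C4 and a hydrogen on C6, and both ylides have a methyl group on N5 and a methylene end at C7. The right-hand side of each reaction is one molecule with a ring of five atoms: C9, N5, C7, C6 and C4. Two bonds form, C9-C4 and C7-C6, and these are the bonds that the right-hand side has and the left-hand side has not. The C4-C6 triple bond of the left-hand side stands as a double bond in the ring, and the C9-N5 double bond stands as a single bond. The formal charges on N5 and C7 are gone. The one group changed is the group on C9: a vinyl group in the vinyl member, and in the acetyl member an acetyl group joined through its carbonyl carbon C2. On both sides of each reaction this group stands directly on C9, one of the atoms whose bonds change.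

Neither the kind of energy nor the medium changes: each number is an electronic reaction energy in the gas phase; lower means more negative or less positive, and a lower member is named only where the two differ by more than 1.0 kcal/mol; for both members the reaction energy is taken between the separate, relaxed molecules of the two sides, right-hand side less left-hand side; the four numbers rest on the structures optimised at B3LYP-D3(BJ)/def2-SVP.

At M06-2X/def2-TZVP, -79.4 kcal/mol is computed as the reaction energy of the vinyl member, -71.0 kcal/mol as that of the acetyl member, so that the vinyl member lies 8.4 kcal/mol lower.

For the reaction energy at ωB97M-V/def2-TZVP the calculation returns -85.9 kcal/mol for the vinyl member and -76.9 kcal/mol for the acetyl member; the vinyl member's reaction energy is the lower of the two, by 9.0 kcal/mol.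

Run the acetyl member's reaction forwards and the vinyl member's backwards, on paper: the energy of that exchange is the acetyl member's reaction energy less the vinyl member's.

On going from M06-2X/def2-TZVP to ωB97M-V/def2-TZVP the reaction energy of the vinyl member shifts by -6.5 kcal/mol, the one of the acetyl member by -5.9 kcal/mol; the difference was +8.4 kcal/mol and becomes +9.0 kcal/mol: a change of 0.6 kcal/mol.

From 374 reactions of this class 545 pairs were formed and counted: by size, reaction energies shift by 5.4 kcal/mol in the median and differences change by 0.3 kcal/mol; eight in ten differences change by no more than 0.9 kcal/mol; of 467 pairs with a lower member at M06-2X/def2-TZVP, that member is still the lower at ωB97M-V/def2-TZVP in 461, the other one in none, and the call is too close in 6; that count includes this pair.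

If the pair is a new one of this class, the difference at M06-2X/def2-TZVP is kept as the estimate at ωB97M-V/def2-TZVP, with 0.9 kcal/mol either way covering eight cases out of ten; the ranking is kept in 461 of 467 ranked pairs; the 0.3 kcal/mol of a difference compares with 5.4 kcal/mol for a reaction energy on its own: at least double; what is measured is the change of level, not the error of either level.

This pair: a change of 0.6 kcal/mol in the difference, within the 0.9 kcal/mol that covers eight pairs in ten; the ranking is the same both times: the vinyl member lies lower at M06-2X/def2-TZVP and at ωB97M-V/def2-TZVP.

How often such an estimate holds was counted on some computed cases of the class; for further cases it may hold less often.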